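Notes for later: one saddle point, several barriers. The step as drawn is `O=C[c:8]1nc[cH:3][n:5][n:1]1.CC(C)(C=O)[C:6]#[CH:7]>>CC(C)(C=O)[c:6]1[cH:3]cn[c:8](C=O)[cH:7]1.[N:5]#[N:1]`. The left-hand molecule is a six-membered ring with three nitrogens. In it, C8 carries a formyl group and is bonded to N1, C3 carries a hydrogen and is bonded to N5, and N1 and N5 are bonded to each other. In the alkyne, C6 carries a quaternary carbon with two methyl groups and a second formyl group, while C7 at the other end carries a hydrogen. Reading across the arrow, two bonds form, C8-C7 and C3-C6. Two break, C8-N1 and N5-C3. N1 and N5 leave as dinitrogen. The other product is a new six-membered ring with one nitrogen, and it keeps both formyl groups.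

The step drawn here, read from left to right, is a Diels-Alder reaction of a triazine or pyridazine with an alkyne in which dinitrogen leaves in the same kinetic step.

From the saddle point the path followed at this level leads down to the aromatic ring and dinitrogen and passes the bicyclic adduct's geometry without stopping at a minimum.

How high is the climb to this saddle point? And when someone quotes "the barrier", which number do they mean? How far does it move with the kind of energy, and how far with the level?

Baseline first: what follows is electronic energy at ωB97M-V/def2-TZVP on geometries from B3LYP-D3(BJ)/def2-SVP in the gas phase, with each barrier counted from the separated molecules, wherever nothing else is named. The calculation gives a barrier that comes to 21.8 kcal/mol in electronic energy above the separated molecules at ωB97M-V/def2-TZVP//B3LYP-D3(BJ)/def2-SVP in the gas phase.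

Now go through the kinds of energy in turn. Zero-point energy is the next term, and with it the step has a barrier that comes to 22.3 kcal/mol in electronic energy with zero-point energy above the separated molecules at ωB97M-V/def2-TZVP//B3LYP-D3(BJ)/def2-SVP in the gas phase. As a shift, the barrier, counted from the separated molecules, moves by 0.5 kcal/mol when electronic energy with zero-point energy takes the place of electronic energy at B3LYP-D3(BJ)/def2-SVP in the gas phase: the two values count as about the same. Enthalpy comes next, and here the computed step shows a barrier that comes to 21.8 kcal/mol in enthalpy above the separated molecules at ωB97M-V/def2-TZVP//B3LYP-D3(BJ)/def2-SVP in the gas phase. Seen as a shift, the barrier, counted from the separated molecules, moves by 0.0 kcal/mol when enthalpy takes the place of electronic energy at B3LYP-D3(BJ)/def2-SVP in the gas phase: the two values count as about the same.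

The free energy of activation is the free energy of the saddle point minus that of the separated molecules in the chosen standard state. Taken harmonically, the climb comes out as a barrier that comes to 35.5 kcal/mol in free energy (harmonic, 1 atm) above the separated molecules at ωB97M-V/def2-TZVP//B3LYP-D3(BJ)/def2-SVP in the gas phase. Written as a shift, the barrier, counted from the separated molecules, rises by 13.7 kcal/mol when free energy (harmonic, 1 atm) takes the place of electronic energy at B3LYP-D3(BJ)/def2-SVP in the gas phase. Changing the treatment of the low modes gives a barrier that comes to 36.4 kcal/mol in free energy (low modes after Grimme, 1 atm) above the separated molecules at ωB97M-V/def2-TZVP//B3LYP-D3(BJ)/def2-SVP in the gas phase.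

The last thing to vary among the kinds is the standard state. The harmonic treatment then gives a barrier that comes to 33.6 kcal/mol in free energy (harmonic, 1 M) above the separated molecules at ωB97M-V/def2-TZVP//B3LYP-D3(BJ)/def2-SVP in the gas phase. With the low-mode treatment, the number to note down is a barrier that comes to 34.5 kcal/mol in free energy (low modes after Grimme, 1 M) above the separated molecules at ωB97M-V/def2-TZVP//B3LYP-D3(BJ)/def2-SVP in the gas phase.

Now keep the geometries and swap the level, back in bare electronic energy. Side by side, on the geometries optimised at B3LYP-D3(BJ)/def2-SVP, the saddle point's and those of the minima on both sides, the barrier in electronic energy above the separated molecules in the gas phase comes to 18.5 kcal/mol at B3LYP-D3(BJ)/def2-SVP, 18.6 kcal/mol at M06-2X/6-31G(d), 22.2 kcal/mol at M06-2X/def2-TZVP, 15.4 kcal/mol at PBE0-D3(BJ)/def2-SVP and 21.8 kcal/mol at ωB97M-V/def2-TZVP. Taking the shifts one at a time, with B3LYP-D3(BJ)/def2-SVP as the reference, M06-2X/6-31G(d)//B3LYP-D3(BJ)/def2-SVP moves the barrier, counted from the separated molecules, by no more than 0.1 kcal/mol, in electronic energy in the gas phase: the two values count as about the same. Next, with B3LYP-D3(BJ)/def2-SVP as the reference, M06-2X/def2-TZVP//B3LYP-D3(BJ)/def2-SVP gives a barrier, counted from the separated molecules, that is 3.7 kcal/mol higher, in electronic energy in the gas phase. Finally, with B3LYP-D3(BJ)/def2-SVP as the reference, PBE0-D3(BJ)/def2-SVP//B3LYP-D3(BJ)/def2-SVP gives a barrier, counted from the separated molecules, that is 3.1 kcal/mol lower, in electronic energy in the gas phase.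

That leaves where the step leads. The path ends on a -99.2 kcal/mol reaction energy in electronic energy between the minima at the two ends of the path at B3LYP-D3(BJ)/def2-SVP in the gas phase. The step has a -102.1 kcal/mol reaction energy in electronic energy between the minima at the two ends of the path at ωB97M-V/def2-TZVP//B3LYP-D3(BJ)/def2-SVP in the gas phase.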